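Which groups sit on or next to the reacting atoms can be read directly from the drawn reaction, `COc1ccc([C:1]#[N+:3][CH2-:6])cc1.FC(F)(F)[CH:8]=[CH2:7]>>COc1ccc([C:1]2=[N:3][CH2:6][CH2:7][C@H:8]2C(F)(F)F)cc1`. The drawing gives connectivity and formal charge alone, and this account of the structures stays within those limits. The nitrile ylide `COc1ccc([C:1]#[N+:3][CH2-:6])cc1` presents a chain of three atoms: C1, N3 and C6. C1 bears a phenyl ring, and that ring carries a methoxy group at the position para to C1. N3 holds the formal positive charge and has only its two chain neighbours. C6 is a methylene end with two hydrogens, and it holds the formal negative charge. The alkene `FC(F)(F)[CH:8]=[CH2:7]` has two different ends: C8 bears one hydrogen and a trifluoromethyl group, and C7 is a methylene end with two hydrogens.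

As drawn, from left to right, this step is a 1,3-dipolar cycloaddition of a nitrile ylide to an alkene.

Two bonds form between the partners. C1-C8 forms between the aryl-bearing end of the ylide and the alkene carbon that holds the trifluoromethyl group. C6-C7 forms between the two methylene ends. C8-C7 drops to a single bond. The bond between C6 and N3 is drawn as a single bond on both sides of the arrow. The carbon-nitrogen triple bond of the ylide appears in the product as a carbon-nitrogen double bond. Every atom of both partners stays in the product.

The product `COc1ccc([C:1]2=[N:3][CH2:6][CH2:7][C@H:8]2C(F)(F)F)cc1` holds a five-membered ring, which runs from C1 through N3, C6, C7 and C8 and back to C1. The aryl group remains on C1, and the trifluoromethyl group and its hydrogen remain on C8, which is the one stereocentre drawn. The two substituted ring carbons, C1 and C8, are therefore neighbours, and the two ring methylene groups, C6 and C7, stand side by side between N3 and C8. This discussion concerns that one pairing of ends, in which C8 meets C1 and C7 meets C6.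

A bond's progress is the share made of its change in Wiberg bond order from end to end of the path; the energies, electronic, in the gas phase, at B3LYP-D3(BJ)/def2-SVP, count from the complex of the two partners. 2.6 kcal/mol is the barrier, -69.0 kcal/mol the reaction energy. At the saddle point C1-C8 measures 2.52 Å (bond order 0.20) and C6-C7 measures 2.44 Å (bond order 0.25). There the two forming bonds have come 20% of their way on the mean; in its class, 166 steps computed alike, the median is 23% and eight of ten lie between 17% and 27%: this step lies inside that span. Of these steps the half with a reaction energy of -61.9 kcal/mol or under has its saddle points at a median of 22%, the other half at 24%: in this class the bonds have come less far at the saddle points of the more downhill steps; this step is of the more downhill half. The 87 classes computed alike, cut in three by their median reaction energies: in the most downhill third (-107.9 kcal/mol to -31.5 kcal/mol) the classes' saddle points lie at a median of 27%, in the middle third at 39%, in the third at the uphill end (-9.5 kcal/mol to +39.7 kcal/mol) at 51%; this step's class, at -61.9 kcal/mol, is of the first third; for related steps textbooks know this direction, the more downhill the earlier the saddle point, as the Hammond postulate. On a next step of this step's class allow for 6 points to either side of the class's median: eight of ten or more of its steps lie within that; less far the more downhill that next step is. For steps of this kind the more reliable ωB97M-V/def2-TZVP puts the reaction energy about 8 kcal/mol lower than B3LYP-D3(BJ)/def2-SVP does, which would make it about -77 kcal/mol for this step. At ωB97M-V/def2-TZVP the median reaction energy for this step's class would be about -70 kcal/mol in place of -61.9 kcal/mol.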